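`C/[CH:9]=[CH:4]/[CH-:2][N+:1]#[C:3]c1ccccc1>>C[C@@H:9]1[CH:4]=[CH:2][N:1]=[C:3]1c1ccccc1`

`C/[CH:9]=[CH:4]/[CH-:2][N+:1]#[C:3]c1ccc([N+](=O)[O-])cc1>>C[C@@H:9]1[CH:4]=[CH:2][N:1]=[C:3]1c1ccc([N+](=O)[O-])cc1`

Taken from left to right as drawn, each of the two reactions is a 1,5-electrocyclisation of a C-vinyl nitrile ylide.

In the phenyl member and the 4-nitrophenyl member alike, one molecule stands on each side of the arrow, and the same five labelled atoms carry every change of bonding. On the left-hand side these atoms form an open chain: C9, which bears a methyl group, is doubly bonded to C4; C4 is singly bonded to C2; C2 is bonded to N1; and N1 is triply bonded to C3. C2 carries a formal negative charge and N1 a formal positive charge. The right-hand side of each reaction is a five-membered ring with one nitrogen atom and no formal charges. That ring runs N1, C2, C4, C9, C3 and back to N1. C3-C9 is the new bond, and it closes the ring. C4-C9 drops to a single bond, and C2-C4 rises to a double bond. C3-N1, triple on the left-hand side, is double on the right-hand side. No bond between two of these atoms is gone. The one group that is changed is the group on C3: a phenyl group in the phenyl member, a 4-nitrophenyl group in the 4-nitrophenyl member. On each side this group is bonded directly to C3, an atom whose bonds change. Its nitro group stands further off, on the ring position opposite the bond to C3.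

The structures of reactants and products were optimised once, at B3LYP-D3(BJ)/def2-SVP, and both levels use them; gas phase and electronic energy are common to the four reaction energies; for both members the reaction energy is taken between the reactant and the product, each at its lowest located minimum, right-hand side less left-hand side; lower means further towards the negative; at 1.0 kcal/mol or less apart, two reaction energies are too close to call.

For the reaction energy at B3LYP-D3(BJ)/def2-SVP the calculation returns -39.2 kcal/mol for the phenyl member and -39.5 kcal/mol for the 4-nitrophenyl member; neither is named as the lower, since 0.3 kcal/mol is too close to call.

At ωB97M-V/def2-TZVP, -48.5 kcal/mol is computed as the reaction energy of the phenyl member, -50.2 kcal/mol as that of the 4-nitrophenyl member; the 4-nitrophenyl member's reaction energy is the lower of the two, by 1.7 kcal/mol.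

Run the 4-nitrophenyl member's reaction forwards and the phenyl member's backwards, on paper: the energy of that exchange is the 4-nitrophenyl member's reaction energy less the phenyl member's.

As the level changes, the phenyl member's reaction energy shifts by -9.3 kcal/mol, the 4-nitrophenyl member's by -10.7 kcal/mol; the difference between the two changes by 1.4 kcal/mol, from -0.3 kcal/mol to -1.7 kcal/mol.

For this class the count runs over 121 pairs, which draw on 108 reactions: by size, reaction energies shift by 8.6 kcal/mol in the median and differences change by 0.7 kcal/mol; eight in ten differences change by no more than 1.2 kcal/mol; a lower member can be named at B3LYP-D3(BJ)/def2-SVP in 82 pairs: at ωB97M-V/def2-TZVP the same member is lower in 77, the other in none, and the call is too close in 5; this pair is one of the pairs counted for the class.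

For one more pair from the class, take the difference as it stands at B3LYP-D3(BJ)/def2-SVP and use that value at ωB97M-V/def2-TZVP: eight pairs out of ten stay within 1.2 kcal/mol; in 77 of the 82 ranked pairs the lower member stays the same; one reaction energy alone shifts by 8.6 kcal/mol in the median, at least double the 0.7 kcal/mol of a difference; whether either level is right in itself, these counts do not say.

This pair's own difference changes by 1.4 kcal/mol between the two settings, outside the rule's 1.2 kcal/mol; and a ranking is possible at ωB97M-V/def2-TZVP (the 4-nitrophenyl member lower) but not at B3LYP-D3(BJ)/def2-SVP.

How often such an estimate holds was counted on some computed cases of the class; for further cases it may hold less often.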